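Bonds to make and break, read off `C[C:8](C)(O)[C:4](C)(C)[NH:9][CH:5]=O>>C[C:8](C)(O)[CH:5]=O.C[C:4](C)=[NH:9]`: C8-C5 to make, C8-C4 and N9-C5 to break. A carbon-carbon bond forms, a carbon-carbon bond breaks, a carbon-nitrogen bond breaks and a carbon-nitrogen single bond becomes a double bond: this pattern the step shares with the other members of its class, steps that start from one molecule, all from two public data sets, all recomputed alike. Of a structure only the changing bonds, and which of them have an atom in common, decide on membership; 10 non-hydrogen atoms is the largest member's size.

The reactant is an open chain with no ring in it, a formamide that carries a hydroxyl-bearing carbon two atoms out from its nitrogen. C8 is that carbon, a tertiary alcohol carbon: it bears two methyl groups and the hydroxyl group, and its fourth bond goes to C4. C4 bears two methyl groups as well, and its fourth bond goes to N9. C8-C4 therefore joins two carbons that each carry two methyl groups, which makes four methyl groups on the pair. N9 carries one hydrogen and links C4 to C5. C5 is the formyl carbon, with one hydrogen and a double bond to oxygen, and N9-C5 is the amide link of the reactant. C5 has to exchange partners, giving up N9 and taking up C8, while C8 gives up C4. C4-N9 rises to a double bond. The reacting atoms are C8, C4, N9 and C5, and at the saddle point they form a ring. One molecule gives two: an alpha-hydroxy aldehyde, where C8 now bears the formyl carbon C5 in place of C4, and the imine of acetone, where C4 now has N9 doubly bonded to it.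

Gas phase, electronic energies, barriers from the minimum at the reactant end of the path; the geometries come from B3LYP-D3(BJ)/def2-SVP. -0.4 kcal/mol: by so much this step's barrier moves from B3LYP/def2-SVP, 90.2 kcal/mol, to B3LYP-D3(BJ)/def2-SVP, 89.8 kcal/mol. In its class, 162 steps computed alike, the same change comes to -0.6 kcal/mol in the median and to between -1.7 kcal/mol and +0.2 kcal/mol in eight of ten: this step lies inside that span. The class moves by -0.6 kcal/mol in the median, by less than its allowance; on a single step the median may help or not; for a next step computed alike expect the barrier at B3LYP-D3(BJ)/def2-SVP within 1.1 kcal/mol of its barrier at B3LYP/def2-SVP plus the class's median: of the steps counted, eight of ten or more bear that out. This step's own two misses: 0.4 kcal/mol with nothing added, 0.2 kcal/mol with the median added (89.6 kcal/mol against 89.8 kcal/mol); the second is within the allowance. This step belongs to the 162 steps counted.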